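Bonds to make in `C[CH:3]=[C:7]=O.Fc1cc(F)cc([CH:2]=[O:9])c1>>C[C@H:3]1[C:7](=O)[O:9][C@@H:2]1c1cc(F)cc(F)c1`: C3-C2 and C7-O9, both new on the product side. As drawn, from left to right, this step is a [2+2] cycloaddition of a ketene with a carbonyl compound to a beta-lactone. Left side, the ketene: this one is methylketene. C3 carries a methyl group and one hydrogen and is doubly bonded to C7, and C7 is doubly bonded to its own oxygen. Its partner is a difluorobenzaldehyde. C2 is the aldehyde carbon, with one hydrogen, the aryl ring and a double bond to O9. The two fluorines stand meta to each other on that ring, and each is meta to the ring carbon bearing C2. Gone on the product side: no link between two atoms disappears outright. C3-C7 drops to a single bond, and C2-O9 drops to a single bond. Right side: the product contains a four-membered ring with one oxygen in it. Note its atoms in sequence: C3, C7, O9, C2. C7 is a carbonyl carbon, with O9 as its ring oxygen. C3 bears the methyl group and a hydrogen. C2 bears the difluorophenyl group and a hydrogen. C3 and C2 are both stereocentres, each drawn with a defined configuration. The two levels differ in how the energy is computed, not in the structures: the geometries are those of B3LYP-D3(BJ)/def2-SVP; electronic energies in the gas phase are used throughout; a reaction energy is the difference between the separate, relaxed molecules of the two sides. From B3LYP-D3(BJ)/def2-SVP to B3LYP-D3(BJ)/def2-TZVP this step's reaction energy goes from -30.4 kcal/mol to -24.9 kcal/mol; the shift is +5.5 kcal/mol. Within the class, over 383 counted steps, the median shift is +6.3 kcal/mol and eight of ten fall between +5.4 kcal/mol and +7.4 kcal/mol; among those counted, this step lies inside that span. On a further step of the class, its reaction energy at B3LYP-D3(BJ)/def2-SVP plus 6.3 kcal/mol stands for the one at B3LYP-D3(BJ)/def2-TZVP, usually to within 1.1 kcal/mol, as far as that span reaches from the median; that margin is on the change of level alone. This step by the rule: -30.4 kcal/mol plus 6.3 kcal/mol comes to -24.1 kcal/mol; the value computed at B3LYP-D3(BJ)/def2-TZVP is -24.9 kcal/mol; the two values lie 0.8 kcal/mol apart, inside the margin.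

How often such an estimate holds was counted on some computed cases of the class; for further cases it may hold less often.

This step's reaction energy is better taken from ωB97M-V/def2-TZVP, which on the same geometries gives -32.4 kcal/mol.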